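State which bonds are made and broken in the step `CN(C)C(=O)C1=[CH:3][C@@H:6]2[N:8]=[N:2][C@@:7]1(C)[N:10]=[N:4]2>>CN(C)C(=O)c1[c:7](C)[n:2][n:8][cH:6][cH:3]1.[N:4]#[N:10]`, and what the calculation gives for its two sides. As drawn, from left to right, this step is a retro-Diels-Alder loss of dinitrogen from the bicyclic adduct of an azine and an alkyne.

C7-N10 and N4-C6 have to break, and no bond forms between atoms that stand apart in the reactant. The reactant is a bicycle with C6 and C7 as its bridgeheads, both of them stereocentres as drawn. Three bridges of two atoms each join these bridgeheads: the N8-N2 double bond, the N10-N4 double bond, and a carbon-carbon double bond between C3 and the ring carbon that bears the dimethylamide group. C7 carries a methyl group, and C6 carries a hydrogen. Breaking C7-N10 and N4-C6 cuts the bridge of N10 and N4 out as a unit. N10-N4, double in the reactant, becomes the triple bond of the dinitrogen molecule `N#N`. The other product, `C[c:7]1[n:2][n:8][cH:6][cH:3]c1C(=O)N(C)C`, has a single six-membered ring, made up of C7, N2, N8, C6, C3 and the carbon that bears the dimethylamide group. C7-N2, C6-N8 and C6-C3, each single in the reactant, gain double-bond character in this ring, and N8-N2 gives up part of its double bond.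

The level is B3LYP-D3(BJ)/def2-SVP in the gas phase, for geometries and harmonic frequencies too; each reaction energy is the difference between the separate, relaxed molecules of the two sides: what the product side has, less what the reactant side has; the class is one in which one molecule becomes two; each species counts as an ideal gas at 1 atm, 298.15 K. The correction of this step is -13.6 kcal/mol: its reaction energy is -58.2 kcal/mol in electronic energy and -71.8 kcal/mol in free energy. By itself the entropy term is -12.7 kcal/mol: each of the two products has translation and rotation of its own, where the one reactant had a single share; zero-point energy and thermal enthalpy make up the other -0.9 kcal/mol of the correction. Over all 8,144 computed steps in which one molecule becomes two, whatever their class, none larger than 24 non-hydrogen atoms, the correction has a median of -15.1 kcal/mol, and four in five lie between -17.1 kcal/mol and -13.3 kcal/mol; so a step of no known class is estimated by its electronic reaction energy less 15.1 kcal/mol, with 2.0 kcal/mol as the margin. The margin is too narrow for some kinds of splitting, though, which take off about 18 kcal/mol. For the 44 steps counted in this class alone the correction has a median of -13.4 kcal/mol and spans -14.2 kcal/mol to -13.1 kcal/mol in four cases of five; this step lies inside that range. The finer rule puts the reaction energy in free energy of a further step of the class at its electronic reaction energy less 13.4 kcal/mol, margin 0.8 kcal/mol, that range's farthest reach from its median; what the margin covers is the correction's spread, not the error of a reaction energy. Worked on this step, the rule by the count of molecules gives -73.3 kcal/mol; computed: -71.8 kcal/mol; 1.5 kcal/mol apart, inside the count's margin of 2.0 kcal/mol. The class's rule, worked likewise: -58.2 kcal/mol less 13.4 kcal/mol gives -71.6 kcal/mol, 0.2 kcal/mol from the computed -71.8 kcal/mol, inside the class's margin of 0.8 kcal/mol; of the two the class's rule lands nearer.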